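`C[N+:8]([C-:5](c1cc(F)cc(F)c1)[CH:3]=[CH2:2])=[CH2:6]`

Which bonds have to be made and broken here, and is C6-C2 among them? Read the reaction as drawn: `C[N+:8]([C-:5](c1cc(F)cc(F)c1)[CH:3]=[CH2:2])=[CH2:6]>>C[N:8]1[C:5](c2cc(F)cc(F)c2)=[CH:3][CH2:2][CH2:6]1`. As drawn, from left to right, this step is a 1,5-electrocyclisation of a C-vinyl azomethine ylide. What do you have on the left? You have an open-chain molecule, neutral overall, with a formal plus charge on N8 and a formal minus charge on C5. N8 carries a methyl group and is doubly bonded to C6, a methylene end. C5 carries a vinyl group, in which C3 is doubly bonded to the methylene end C2, and an aryl ring with two fluorine atoms, each meta to the point of attachment. And on the right? You have a neutral five-membered ring made of N8, C5, C3, C2 and C6, with no formal charges. Now you can answer the opening question. C6-C2 forms: it is the one new bond, and it joins the two methylene ends, each of which carries two hydrogens. Which bond breaks? None does outright. N8-C6 drops to a single bond, C3-C2 drops to a single bond, and C5-C3 rises to a double bond. The aryl ring stands on C5, a doubly bonded ring atom next to N8. Each reaction energy is taken between the reactant and the product, each at its lowest located minimum; all energies are electronic energies in the gas phase; one set of geometries, optimised at B3LYP-D3(BJ)/def2-SVP, serves both levels. From M06-2X/def2-TZVP to ωB97M-V/def2-TZVP this step's reaction energy goes from -41.8 kcal/mol to -46.2 kcal/mol; the shift is -4.4 kcal/mol. In this class, with 124 steps counted, the shift has its median at -3.5 kcal/mol; -4.4 kcal/mol to -2.1 kcal/mol holds eight of ten; this step is among those counted and lies at the lower end of that span. As to a further step of the class, the reaction energy at ωB97M-V/def2-TZVP is estimated as the one at M06-2X/def2-TZVP less 3.5 kcal/mol, give or take 1.4 kcal/mol (how far the span above reaches from its median); such a margin covers the move from one level to the other and says nothing of the error left at the second. This step by the rule: -41.8 kcal/mol less 3.5 kcal/mol comes to -45.3 kcal/mol, against -46.2 kcal/mol at ωB97M-V/def2-TZVP; the difference, 0.9 kcal/mol, is inside the margin.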